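Bonds to track in `CC(=O)[C:1]1=[CH:9][CH2:12][CH2:6][CH:3]=[C:13]1C.[CH2:11]=[CH2:5]>>CC(=O)[c:1]1[cH:9][cH:12][cH:6][cH:3][c:13]1C.[CH3:11][CH3:5]`: H12-C11 and H6-C5 form, H12-C12 and C6-H6 break. As drawn, from left to right, this step is a transfer of two hydrogens from a dihydroarene to an alkene, drawn as one step. The ring partner, `CC(=O)[C:1]1=[CH:9][CH2:12][CH2:6][CH:3]=[C:13]1C`, is a six-membered carbon ring running C1, C9, C12, C6, C3, C13. Its two double bonds are C1-C9 and C3-C13. C1 and C13 are ring neighbours, so the two double bonds are conjugated. An acetyl group sits on C1 and a methyl group on C13; C9 and C3 each carry one hydrogen. C12 and C6 are neighbouring methylene carbons, H12 being one of the two hydrogens on C12 and H6 one of the two on C6. The other reactant is ethylene, `[CH2:11]=[CH2:5]`, with C11-C5 as its only carbon-carbon bond and no substituents. C11-C5 drops to a single bond, and C11 and C5 each end up as a methyl carbon of ethane. The ring product, `CC(=O)[c:1]1[cH:9][cH:12][cH:6][cH:3][c:13]1C`, is a benzene ring, and C12 and C6 now bear one hydrogen each. On geometries from B3LYP-D3(BJ)/def2-SVP throughout: electronic energies in the gas phase, with barriers from the separated molecules. +4.2 kcal/mol: by so much this step's barrier moves from B3LYP-D3(BJ)/def2-SVP, 22.9 kcal/mol, to B3LYP-D3(BJ)/def2-TZVP, 27.1 kcal/mol. In its class the 50 steps computed alike have a median move of +4.1 kcal/mol; the middle eight tenths reach from +3.5 kcal/mol to +4.9 kcal/mol: this step lies inside that span. On a next step computed alike the B3LYP-D3(BJ)/def2-SVP barrier and the class's median together estimate the barrier that B3LYP-D3(BJ)/def2-TZVP would give, allowance 0.8 kcal/mol: eight of ten or more of the steps counted came within the allowance. With no median added, this step's two barriers, 22.9 kcal/mol and 27.1 kcal/mol, are 4.2 kcal/mol apart; adding the median gives 27.0 kcal/mol and leaves 0.1 kcal/mol: within the allowance. This step does not belong to the 50 steps counted. This step's barrier is better taken from ωB97M-V/def2-TZVP, which on the same geometries gives 34.5 kcal/mol.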